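Which of the two new bonds in `O=[C:2]=[C:4](Cl)Cl.CC(C)C[C:8]#[C:6]C(F)(F)F>>CC(C)C[C:8]1=[C:6](C(F)(F)F)[C:4](Cl)(Cl)[C:2]1=O` has come further at the transition state, and how high does that transition state stand? The step drawn here, read from left to right, is a [2+2] cycloaddition of a ketene with an alkyne to a cyclobutenone. Partner A is `O=[C:2]=[C:4](Cl)Cl`, which bears C2 and C4, and partner B is `CC(C)C[C:8]#[C:6]C(F)(F)F`, which bears C6 and C8.

Start from the drawn structures. In partner A, C2 carries the oxygen and is double-bonded to C4, which carries two chlorine atoms. In partner B, C6 and C8 share a triple bond; C6 carries the trifluoromethyl group and C8 the isobutyl group. Two bonds form, C4-C6 and C2-C8, and each joins an atom of partner A to an atom of partner B. The product holds a four-membered ring. C4-C2 drops to a single bond, and C8-C6 ends as the double bond of the ring. Two questions are open. Do the two new bonds close in step, or does one of them come on ahead of the other? And which partner gives up electrons on the way?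

The answer lies at the saddle point, a structure with a single imaginary frequency of 224i cm-1. That structure has lengths of 2.80 Å for C4-C6 and 1.76 Å for C2-C8 at the transition state. The product has a C4-C6 distance of 1.51 Å at the product end of the path and a C2-C8 distance of 1.50 Å.

How far has each bond come? By bond order is meant the Wiberg bond order in the IAO basis, by charge the IAO charge, at B3LYP-D3(BJ)/def2-SVP. In these terms, the transition state has a C2-C8 bond order of 0.51 at the transition state and a C4-C6 bond order of 0.13. C2-C8 has made 52% of its change in bond order, and C4-C6 has made 13% of its change in bond order. At the transition state, C4-C6 is less advanced than C2-C8. What moves in the imaginary mode? C2-C8 makes up 97% of the stretching of the two forming bonds in the imaginary mode. Where on the path does this structure lie? The saddle point is early, and the two forming bonds have made 33% of their change in bond order on average at the transition state.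

The second question concerns the flow of charge between the partners. Partner B has given up 0.21 e of charge at the transition state, and partner A has taken up 0.21 e of charge at the transition state.

That leaves the energy: how high is this saddle point, and where does the step end? What follows is electronic energy at ωB97M-V/def2-TZVP on geometries from B3LYP-D3(BJ)/def2-SVP in the gas phase, with each barrier counted from the complex of the two partners, wherever nothing else is named. The calculation gives a 27.5 kcal/mol barrier above the complex of the two partners, in electronic energy at ωB97M-V/def2-TZVP//B3LYP-D3(BJ)/def2-SVP in the gas phase. The step closes with a -51.7 kcal/mol reaction energy between the minima at the two ends of the path, in electronic energy at ωB97M-V/def2-TZVP//B3LYP-D3(BJ)/def2-SVP in the gas phase.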